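`Cl/[CH:4]=[CH:8]/[CH:1]=[CH2:6].CC(=O)OC[CH:2]=[O:5]`

Chlorine sits on C4, at one end of the diene chain, and C6 at the other end is a plain methylene end. The aldehyde carbon C2 carries an acetoxymethyl group, with O5 double-bonded to it. The step as drawn: `Cl/[CH:4]=[CH:8]/[CH:1]=[CH2:6].CC(=O)OC[CH:2]=[O:5]>>CC(=O)OC[C@H:2]1[CH2:6][CH:1]=[CH:8][C@H:4](Cl)[O:5]1`. The step drawn here, read from left to right, is a hetero-Diels-Alder reaction of a diene with a heterodienophile. Two bonds form, C6-C2 and C4-O5. C2-O5, C6-C1 and C8-C4 each drop to a single bond, and C1-C8 rises to a double bond. The product ring has six atoms: O5, C2, C6, C1, C8 and C4. This is the exo path, with acetoxymethyl as the reference group.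

What should this cost, going by the structures alone? The forecaster reasoned that a carbonyl should be a poor dienophile because its carbon-oxygen pi bond should be strong and polarized. It reasoned that chlorine should withdraw electron density and donate only weakly. It expected the diene to be not especially electron-rich. Both points should make the barrier hard to cross. For the overall energy, the forecaster reasoned that one carbon-carbon pi bond and one carbon-oxygen pi bond would be traded for two new sigma bonds. It expected that trade to release less energy than an all-carbon case would, because the lost carbonyl pi bond should be strong.

Convention from here on: the setting, unless another is named: electronic energy, ωB97M-V/def2-TZVP//B3LYP-D3(BJ)/def2-SVP, the gas phase, with a barrier measured from the separated molecules. The saddle point of this step gives a 24.8 kcal/mol barrier at ωB97M-V/def2-TZVP//B3LYP-D3(BJ)/def2-SVP in the gas phase, in electronic energy, above the separated molecules. The blind forecast of 32.0 kcal/mol for the barrier in electronic energy above the separated molecules at ωB97M-V/def2-TZVP//B3LYP-D3(BJ)/def2-SVP in the gas phase lies 7.2 kcal/mol over the calculated value.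

Now the kinds of energy, starting from that bare electronic value. Zero-point energy is the vibrational energy that a molecule keeps even in its lowest vibrational state. With that term in, the climb comes to a 26.8 kcal/mol barrier at ωB97M-V/def2-TZVP//B3LYP-D3(BJ)/def2-SVP in the gas phase, in electronic energy with zero-point energy, above the separated molecules. Enthalpy brings a 25.9 kcal/mol barrier at ωB97M-V/def2-TZVP//B3LYP-D3(BJ)/def2-SVP in the gas phase, in enthalpy, above the separated molecules. Free energy brings a 39.8 kcal/mol barrier at ωB97M-V/def2-TZVP//B3LYP-D3(BJ)/def2-SVP in the gas phase, in free energy (harmonic, 1 atm), above the separated molecules. With the low modes after Grimme, the count is a 40.8 kcal/mol barrier at ωB97M-V/def2-TZVP//B3LYP-D3(BJ)/def2-SVP in the gas phase, in free energy (low modes after Grimme, 1 atm), above the separated molecules. The other standard state gives a 37.9 kcal/mol barrier at ωB97M-V/def2-TZVP//B3LYP-D3(BJ)/def2-SVP in the gas phase, in free energy (harmonic, 1 M), above the separated molecules and a 38.9 kcal/mol barrier at ωB97M-V/def2-TZVP//B3LYP-D3(BJ)/def2-SVP in the gas phase, in free energy (low modes after Grimme, 1 M), above the separated molecules.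

All of that counts from the separated molecules. The two partners also form a complex, and counted from it the climb is a 26.1 kcal/mol barrier at ωB97M-V/def2-TZVP//B3LYP-D3(BJ)/def2-SVP in the gas phase, in electronic energy, above the complex of the two partners. In free energy, the same complex gives a 31.4 kcal/mol barrier at ωB97M-V/def2-TZVP//B3LYP-D3(BJ)/def2-SVP in the gas phase, in free energy (harmonic, 1 M), above the complex of the two partners. How far apart do the two zeros lie? Counted from the complex of the two partners the barrier in electronic energy at B3LYP-D3(BJ)/def2-SVP in the gas phase is 3.6 kcal/mol higher than counted from the separated molecules. One caution: in a basis of this size each partner borrows the other's basis functions once the two are close, which lowers the complex and the transition state by a few kcal/mol against the separated molecules (basis-set superposition).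

Last, where the step leads. The step comes with a reaction energy of -29.9 kcal/mol at B3LYP-D3(BJ)/def2-SVP in the gas phase, in electronic energy, between the minima at the two ends of the path. It has a reaction energy of -31.9 kcal/mol at ωB97M-V/def2-TZVP//B3LYP-D3(BJ)/def2-SVP in the gas phase, in electronic energy, between the minima at the two ends of the path. The separated count gives a reaction energy of -33.9 kcal/mol at ωB97M-V/def2-TZVP//B3LYP-D3(BJ)/def2-SVP in the gas phase, in electronic energy, between the separate, relaxed molecules of the two sides. The blind forecast of -16.0 kcal/mol for the reaction energy in electronic energy between the separate, relaxed molecules of the two sides at ωB97M-V/def2-TZVP//B3LYP-D3(BJ)/def2-SVP in the gas phase lies 17.9 kcal/mol over the calculated value.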